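What sits at the reacting atoms, as drawn: `N[C:4](=O)[OH:7].CO[CH2:5]C>>CO[CH:5](C)[C:4](N)=O.[OH2:7]`. The bonds that change in this step: a carbon-carbon bond forms, a hydrogen-oxygen bond forms, a carbon-hydrogen bond breaks and a carbon-oxygen bond breaks; the members of its class, steps that start from two molecules, drawn from a public data set and recomputed here, share this pattern. The class takes in which changing bonds share an atom and leaves out all else in a structure; in size the members go up to 10 non-hydrogen atoms. One molecule is carbamic acid. Its C4 is the carbonyl carbon, and it carries an amino group, a doubly bonded oxygen and the hydroxyl oxygen O7, which bears a hydrogen of its own. The other molecule is ethyl methyl ether. Its reacting carbon C5 is the methylene carbon of the ethyl group, and it carries the ether oxygen, whose other substituent is a methyl group, along with the methyl group of the ethyl chain, one unnamed hydrogen and H5. On the hydrogen side, C5-H5 breaks and H5-O7 forms, which hands H5 from carbon to oxygen. On the carbon side, C4-O7 breaks and C5-C4 forms, which takes the hydroxyl oxygen off the carbonyl carbon. At the saddle point C4, O7, H5 and C5 form a ring of four atoms. New in the amide product is the C5-C4 bond: C5 bears the carbonyl carbon in place of H5, and C4 bears C5 in place of O7. The other product is water, O7 bearing the former H5 and its own hydrogen. One level throughout, B3LYP-D3(BJ)/def2-SVP, gas phase, geometries and harmonic frequencies included; in this class two molecules meet at the saddle point; each barrier is taken from the separated molecules. No vibration is ever at rest; what all of them keep at absolute zero is the zero-point energy, and its change enters the barrier. With zero-point energy the barrier of this step reads 79.3 kcal/mol, in electronic energy 82.2 kcal/mol: they differ by the correction, -2.9 kcal/mol. 71 steps counted for the class: a median correction of -3.0 kcal/mol, four in five between -4.0 kcal/mol and -2.1 kcal/mol; this step's correction lies inside that range. With 3.0 kcal/mol taken off, the electronic barrier met the barrier with zero-point energy within 1.0 kcal/mol in at least four of five counted steps; the same serves for a further step of the class. What the median correction gives here, 79.2 kcal/mol, misses the computed 79.3 kcal/mol by 0.1 kcal/mol: inside the margin.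

How often such an estimate holds was counted on some computed cases of the class; for further cases it may hold less often.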